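Notes on this ring closure, for later use.

The whole reaction is `COc1ccc([C:5]#[N+:8][N-:3]C)cc1.Br[C:6]#[CH:7]>>COc1ccc(-[c:5]2[n:8][n:3](C)[c:6](Br)[cH:7]2)cc1`. Start with what is drawn. In `COc1ccc([C:5]#[N+:8][N-:3]C)cc1` the reacting part is a chain of three atoms: C5, N8 and N3. C5 carries the aryl ring with its para methoxy group and is drawn with a triple bond to N8. N8 has the positive formal charge and no substituent. N3 has the negative formal charge and carries a methyl group. The partner `Br[C:6]#[CH:7]` is very small: C6 carries the bromine, C7 carries the hydrogen, and a triple bond joins the two.

Now the other end. The product `COc1ccc(-[c:5]2[cH:7][c:6](Br)[n:3](C)[n:8]2)cc1` has a five-membered ring, with the aryl group on C5, the methyl group on N3, the bromine on C6 and the hydrogen on C7. Reading the connections off the drawing, C5-C7 forms and N3-C6 forms. So the carbon with the aryl group ends up bonded to the carbon with the hydrogen, and the nitrogen with the methyl group ends up bonded to the carbon with the bromine.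

Open questions for me: where on the path does the transition state lie, how high is it, and do C5-C7 and N3-C6 change together or one after the other?

Conventions for these notes: the level is B3LYP-D3(BJ)/def2-SVP in the gas phase and the energies are given in electronic energy, unless something else is named; a barrier is counted from the complex of the two partners. Also, the bond orders are of Wiberg's kind, in the IAO basis.

The atom pairs to watch are C5 with C7 and N3 with C6. 1% into the stretch of the path in which the bonds change, the electronic energy at B3LYP-D3(BJ)/def2-SVP in the gas phase stands at 5.1 kcal/mol above the complex of the two partners; C5-C7 is 2.62 Å long (bond order 0.08), N3-C6 is 2.66 Å long (0.07).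

Next stop is the saddle point, and the first thing to pin down is its place. The transition state lies at 19% of the stretch of the path in which the bonds change, and judged by how far the bond changes have come, the transition state is early. How do the two new bonds stand against each other at that structure? C5-C7 and N3-C6 are about equally far along at the transition state.

Then its height. The saddle point stands at a barrier of 6.9 kcal/mol in electronic energy above the complex of the two partners at B3LYP-D3(BJ)/def2-SVP in the gas phase. The same structure also carries a barrier of 9.2 kcal/mol in electronic energy above the complex of the two partners at ωB97M-V/def2-TZVP//B3LYP-D3(BJ)/def2-SVP in the gas phase.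

Past the saddle point, the thing to look at is where each new bond reaches the midpoint of its change. C5-C7 is half changed at 52% of the stretch of the path in which the bonds change, and N3-C6 is half changed at 55% of that stretch.

On toward the product end, the same two atom pairs come up again, now with the energy beside them. 76% into the stretch of the path in which the bonds change, the electronic energy at B3LYP-D3(BJ)/def2-SVP in the gas phase stands at 52.6 kcal/mol below the complex of the two partners; C5-C7 is 1.73 Å long (bond order 0.98), N3-C6 is 1.72 Å long (0.91).

What remains is the overall shape of the path and the order of the two new bonds. Along the path the bonds change in one stage. Along the path C5-C7 and N3-C6 change together.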